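Here is the step, with its reacting atoms labelled: `C[C:2]#[N+:5][CH-:9]/[CH:6]=[C:3](/c1ccccc1F)[CH3:4]>>C/[CH:2]=[N:5]/[CH:9]=[CH:6]\[C:3](c1ccccc1F)=[CH2:4]`. What sits on those atoms? C2 carries a methyl group and is triply bonded to N5; C4 is itself a methyl carbon, and its neighbour C3 carries an ortho-fluorophenyl group. As drawn, from left to right, this step is a [1,6] shift of hydrogen from a methyl group, cis to the dipole on the far carbon of the vinyl group, to the nitrile carbon of a C-vinyl nitrile ylide, giving a 2-azatriene.

What is the molecule on the left? It is an open chain with two formal charges, plus on N5 and minus on C9, and C9 is joined to C6, which is doubly bonded to C3. And the molecule on the right? It is an open chain with no formal charges, in which C2 carries a hydrogen and a methyl group and is doubly bonded to N5. Which bond is new? H4-C2 forms, and it gives the nitrile carbon its hydrogen. Which bond is gone? H4-C4 breaks: H4 passes from C4 to C2, and C4 becomes a methylene end. What does that do to the carbon chain? You redraw it: C4-C3 rises to a double bond, C6-C9 rises to a double bond, and C3-C6 drops to a single bond.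

Reaction energies are differences between the reactant and the product, each at its lowest located minimum; one set of geometries, optimised at B3LYP-D3(BJ)/def2-SVP, serves both levels; all energies are electronic energies in the gas phase. This step's reaction energy reads -18.8 kcal/mol at B3LYP-D3(BJ)/def2-SVP and -26.2 kcal/mol at ωB97M-V/def2-TZVP: a shift of -7.4 kcal/mol. Among the 166 steps counted for this class, the same change of level shifts the reaction energy by -4.0 kcal/mol in the median, by -5.5 kcal/mol to -2.6 kcal/mol in eight of ten; among those counted, this step lies under that span. As to a further step of the class, take 4.0 kcal/mol off the value at B3LYP-D3(BJ)/def2-SVP, and the result estimates that step's reaction energy at ωB97M-V/def2-TZVP; 1.5 kcal/mol is the margin, as far as that span reaches from the median; that margin is on the change of level alone. For this step the rule yields -18.8 kcal/mol less 4.0 kcal/mol, that is -22.8 kcal/mol, against -26.2 kcal/mol at ωB97M-V/def2-TZVP; the two values lie 3.4 kcal/mol apart, outside the margin; without the median shift the two values lie 7.4 kcal/mol apart.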